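Two new bonds have to be made in `C[N+:7](=[CH2:1])[N-:4]C(=O)C(F)(F)F.Fc1cccc([C:8]#[CH:9])c1>>C[N:7]1[CH2:1][CH:9]=[C:8](c2cccc(F)c2)[N:4]1C(=O)C(F)(F)F`: C1-C9 and N4-C8. In the same step C1-N7 drops to a single bond, and C9-C8 goes from a triple to a double bond. No bond has to break completely, and every atom of both reactants ends up in the product. As drawn, from left to right, this step is a 1,3-dipolar cycloaddition of an azomethine imine to an alkyne.

One reactant is a chain of three atoms: C1, a methylene end, is doubly bonded to N7, which carries a methyl group and the formal positive charge, and N7 is joined to N4, which carries the formal negative charge and the trifluoroacetyl group. The other reactant is a terminal alkyne: C9 bears one hydrogen and C8 bears a fluorinated phenyl ring. C1 has to meet C9, and N4 has to meet C8. The drawn product is a five-membered ring with two adjacent nitrogens and one carbon-carbon double bond. N7 and N4 stay bonded to each other, keep their methyl and trifluoroacetyl groups, and lose their formal charges as drawn. The fluorinated phenyl ring stays on C8, and C9 keeps its hydrogen.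

Here the level is B3LYP-D3(BJ)/def2-SVP in the gas phase, energies are told in electronic energy and a barrier is measured from the complex of the two partners, save where something else is named. Bond orders are Wiberg bond orders in the IAO basis and charges are IAO charges. The atoms to watch are C1 and C9 on one side, N4 and C8 on the other. At 1% of the stretch of the path in which the bonds change, the electronic energy at B3LYP-D3(BJ)/def2-SVP in the gas phase is 4.0 kcal/mol above the complex of the two partners, with C1-C9 at 2.58 Å (bond order 0.08), N4-C8 at 2.84 Å (0.03).

Where does the transition state lie? The transition state lies at 24% of the stretch of the path in which the bonds change. Judged by how far the bond changes have come at the transition state, 24% on average (under 40% early, over 60% late), the transition state is early; the per cent of the stretch says where it lies on the way, which is another measure. The climb to the transition state comes out as a barrier of 8.6 kcal/mol at B3LYP-D3(BJ)/def2-SVP in the gas phase, in electronic energy, above the complex of the two partners. Beside it stands a barrier of 13.9 kcal/mol at ωB97M-V/def2-TZVP//B3LYP-D3(BJ)/def2-SVP in the gas phase, in electronic energy, above the complex of the two partners.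

Which of C1-C9 and N4-C8 has come further at that saddle point? At the transition state, C1-C9 is further along than N4-C8. Do the two bonds change together or one after the other? Along the path C1-C9 changes before N4-C8. By what point has each bond made the midpoint of its change? C1-C9 has made half of its change by 29% of the stretch of the path in which the bonds change, and N4-C8 has made half of its change by 70% of that stretch.

The bond to look at next is N4-C8. At 75% of the stretch of the path in which the bonds change, the electronic energy at B3LYP-D3(BJ)/def2-SVP in the gas phase is 14.3 kcal/mol below the complex of the two partners, with C1-C9 at 1.54 Å (bond order 0.95), N4-C8 at 2.00 Å (0.58). The point at 75% of that stretch is not the path's end: its energy stands 37.0 kcal/mol above the minimum at the product end of the path. The calculation gives a reaction energy of -51.3 kcal/mol at B3LYP-D3(BJ)/def2-SVP in the gas phase, in electronic energy, between the minima at the two ends of the path.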